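In `CO[C:9]1=[CH:4][CH2:6][CH2:10][CH:11]=[C:2]1C.O=C1OC(=O)[CH:13]=[CH:7]1>>CO[c:9]1[cH:4][cH:6][cH:10][cH:11][c:2]1C.O=C1OC(=O)[CH2:13][CH2:7]1`, a methoxy group sits on C9 and a methyl group on its ring neighbour C2. The drawn double bonds C9-C4 and C2-C11 flank the adjacent methylene carbons C6 and C10, which give up the two hydrogens. Both groups therefore stand one atom away from the ring carbons next to C6 and C10: C4 is joined to C6, C11 is joined to C10, and each of these two carries one hydrogen and no other group. In the second reactant, a ring of five atoms closed by an oxygen, C7 and C13 are the two doubly bonded carbons, and each is attached to a carbonyl carbon.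

As drawn, from left to right, this step is a transfer of two hydrogens from a dihydroarene to an alkene, drawn as one step.

In the drawing, H6-C6 and C10-H10 break, while H6-C7 and H10-C13 form. C7-C13 drops to a single bond, and C6-C10 gains double-bond character as the six-membered ring becomes a benzene ring.

The saddle point and the minima on both sides were optimised at B3LYP-D3(BJ)/def2-SVP, and every other level here is a single point on those geometries. How high does this saddle point lie, and what energy separates the two sides? How far do these numbers differ from level to level?

The setting, unless another is named: electronic energy, B3LYP-D3(BJ)/def2-SVP, the gas phase, with a barrier measured from the separated molecules. For the climb to the saddle point, the calculation gives a 13.0 kcal/mol barrier in electronic energy above the separated molecules at B3LYP-D3(BJ)/def2-SVP in the gas phase. Across the whole step there is a reaction energy of -38.1 kcal/mol in electronic energy between the separate, relaxed molecules of the two sides at B3LYP-D3(BJ)/def2-SVP in the gas phase.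

The single points begin with a second functional and a second basis set, which yield a 23.1 kcal/mol barrier in electronic energy above the separated molecules at M06-2X/6-311+G(d,p)//B3LYP-D3(BJ)/def2-SVP in the gas phase. The same single point returns a reaction energy of -37.4 kcal/mol in electronic energy between the separate, relaxed molecules of the two sides at M06-2X/6-311+G(d,p)//B3LYP-D3(BJ)/def2-SVP in the gas phase. Set against B3LYP-D3(BJ)/def2-SVP, M06-2X/6-311+G(d,p)//B3LYP-D3(BJ)/def2-SVP raises the barrier, counted from the separated molecules, by 10.1 kcal/mol; both barriers are in electronic energy in the gas phase.

The next level keeps that functional and changes the basis set. Here the saddle point stands at a 25.1 kcal/mol barrier in electronic energy above the separated molecules at M06-2X/def2-TZVP//B3LYP-D3(BJ)/def2-SVP in the gas phase, and the two sides are separated by a reaction energy of -37.3 kcal/mol in electronic energy between the separate, relaxed molecules of the two sides at M06-2X/def2-TZVP//B3LYP-D3(BJ)/def2-SVP in the gas phase. Set against B3LYP-D3(BJ)/def2-SVP, M06-2X/def2-TZVP//B3LYP-D3(BJ)/def2-SVP raises the barrier, counted from the separated molecules, by 12.1 kcal/mol; both barriers are in electronic energy in the gas phase.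

The remaining level returns to the earlier basis set and brings in another functional. Its single point has a 22.0 kcal/mol barrier in electronic energy above the separated molecules at ωB97X-D/6-311+G(d,p)//B3LYP-D3(BJ)/def2-SVP in the gas phase. For the two sides it has a reaction energy of -37.7 kcal/mol in electronic energy between the separate, relaxed molecules of the two sides at ωB97X-D/6-311+G(d,p)//B3LYP-D3(BJ)/def2-SVP in the gas phase. Set against B3LYP-D3(BJ)/def2-SVP, ωB97X-D/6-311+G(d,p)//B3LYP-D3(BJ)/def2-SVP raises the barrier, counted from the separated molecules, by 9.0 kcal/mol; both barriers are in electronic energy in the gas phase.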